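Start with what is on the drawing. The nitrone `c1ccc([N+:4](=[CH2:1])[O-:8])cc1` has a phenyl ring on N4, a bare methylene carbon C1 double-bonded to that nitrogen, and an oxygen O8 carrying the negative charge, with the positive charge on N4. The alkyne `FC(F)C[C:9]#[CH:5]` has two different ends: C5 carries only a hydrogen, while C9 carries a chain, a methylene group capped by a carbon with two fluorines. Whichever way the two molecules meet, the product holds a five-membered ring of C1, N4, O8 and the two alkyne carbons. As drawn, C1-N4 drops to a single bond, and the triple bond ends as the ring's double bond.

The fork lies in the orientation. On the path named substituted carbon at oxygen, C1-C5 and O8-C9 form, giving `FC(F)C[C:9]1=[CH:5][CH2:1][N:4](c2ccccc2)[O:8]1`. On the path named substituted carbon at carbon, C1-C9 and O8-C5 form, giving `FC(F)C[C:9]1=[CH:5][O:8][N:4](c2ccccc2)[CH2:1]1`. The chain on C9 ends next to O8 in one ring and next to C1 in the other.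

The forecaster reasoned that C1 would seek out C5 because the largest orbital coefficients of the two molecules would lie on those atoms. It reasoned that the chain would stay clear of C1 on that route and would rest beside the small oxygen. On the other route the chain should get in the way of the forming C1-C9 bond. The forecaster expected that the substituted carbon at oxygen path would have the lower barrier, and it guessed a definite figure for the gap.

What follows is electronic energy at ωB97M-V/def2-TZVP on geometries from B3LYP-D3(BJ)/def2-SVP in the gas phase, with each barrier counted from the separated molecules, wherever nothing else is named. The blind forecast that the substituted carbon at oxygen path would have the lower barrier holds: the barrier in electronic energy above the separated molecules at ωB97M-V/def2-TZVP//B3LYP-D3(BJ)/def2-SVP in the gas phase on the substituted carbon at oxygen path, 7.9 kcal/mol, is lower than that on the substituted carbon at carbon path, 10.3 kcal/mol. As to the size of the gap, the blind forecast of 3.0 kcal/mol for the gap by which the substituted carbon at oxygen path would lie below the other, both barriers taken in electronic energy above the separated molecules at ωB97M-V/def2-TZVP//B3LYP-D3(BJ)/def2-SVP in the gas phase, came out 0.6 kcal/mol too large, which counts as a hit.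

Now to the saddle points themselves. At the transition state of either path the reacting atoms form a ring of five atoms. Bond orders are Wiberg bond orders in the IAO basis, at B3LYP-D3(BJ)/def2-SVP. The optimised structures can be taken in turn. One has lengths of 2.16 Å for C1-C5 and 2.26 Å for O8-C9 at the transition state of the substituted carbon at oxygen path, and the two forming bonds have made 29% of their change in bond order on average. The other has lengths of 2.20 Å for C1-C9 and 2.15 Å for O8-C5 at the transition state of the substituted carbon at carbon path, and the two forming bonds have made 30% of their change in bond order on average.

Set side by side, the barrier in electronic energy above the separated molecules at ωB97M-V/def2-TZVP//B3LYP-D3(BJ)/def2-SVP in the gas phase of the substituted carbon at carbon path lies 2.4 kcal/mol above that of the substituted carbon at oxygen path. Read as a choice between the two ring closures, the substituted carbon at oxygen path is favoured over the substituted carbon at carbon path, of the paths computed.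

What separates the two saddle points? How far the new bonds have come is the obvious thing to ask. The mean share of their change in bond order that the two forming bonds have made at the transition state of the substituted carbon at oxygen path, 29%, and that at the transition state of the substituted carbon at carbon path, 30%, are about the same. How evenly do the two new bonds grow on each path? The synchronicity at the transition state of the substituted carbon at oxygen path, 0.81, is smaller than that at the transition state of the substituted carbon at carbon path, 0.91. And where along the path does each saddle point sit? The transition state is early in both paths.

Next come the two ring products, each read against the starting pair. The reaction energy in electronic energy between the separate, relaxed molecules of the two sides at ωB97M-V/def2-TZVP//B3LYP-D3(BJ)/def2-SVP in the gas phase on the substituted carbon at oxygen path, -55.3 kcal/mol, is lower than that on the substituted carbon at carbon path, -53.4 kcal/mol. One last look goes to the method that produced the geometries. There, the barrier in electronic energy above the separated molecules at B3LYP-D3(BJ)/def2-SVP in the gas phase on the substituted carbon at oxygen path, 2.4 kcal/mol, is lower than that on the substituted carbon at carbon path, 4.2 kcal/mol.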